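A: The forecaster's first thought went to the two nitrogens of `C[C:2](=O)[N:9](C)/[C:1](C)=[N:4]/CC#N>>C[C:2](=O)[N:4](CC#N)/[C:1](C)=[N:9]/C`.

B: What can be read straight off that drawing?

A: The step drawn here, read from left to right, is a 1,3-shift of an acyl group between the two nitrogens of an amidine. The acetyl group sits on N9 at the left and on N4 at the right. C2-N4 forms and C2-N9 breaks. N9-C1 rises to a double bond, and C1-N4 drops to a single bond. N9 carries a methyl group on both sides, N4 a cyanomethyl group, and C1 keeps its own methyl group.

B: How did the forecaster imagine the acetyl carbon getting across?

A: The forecaster pictured the lone pair on N4 attacking C2 inside a ring of N4, C1, N9 and C2. It expected the carbonyl oxygen to take up negative charge as C2 became tetrahedral.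

B: And what would that cost?

A: The forecaster judged a ring of that kind around a tetrahedral carbon to be costly. It also expected the acetyl group to lose amide character as N9 became the imine nitrogen. The forecaster assumed no assisting proton transfer.

B: What about the shape of the transition state?

A: The forecaster reasoned that the core of the shift was degenerate, with the two ends differing only in their substituents. It thought the cyano group would make N4 a somewhat poorer nucleophile. It expected a step close to thermoneutral and a saddle point with C2 partly bonded to both nitrogens.

B: Then the two distances at C2?

A: They should be similar and both stretched. The poorer nucleophile was expected to leave the forming C2-N4 marginally longer than the breaking C2-N9. The forecaster concluded that the transition state would be central.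

B: Now the calculation. How high is the climb?

A: What follows is electronic energy at ωB97X-D/def2-SVP on geometries from B3LYP-D3(BJ)/def2-SVP in the gas phase wherever nothing else is named, with each barrier counted from the reactant at its lowest located minimum. The overall step comes with a reaction energy in electronic energy between the separate, relaxed molecules of the two sides at ωB97X-D/def2-SVP//B3LYP-D3(BJ)/def2-SVP in the gas phase that comes to -1.0 kcal/mol. The climb itself comes out as a barrier of 29.3 kcal/mol in electronic energy above the reactant at its lowest located minimum at ωB97X-D/def2-SVP//B3LYP-D3(BJ)/def2-SVP in the gas phase. The blind forecast of 31.0 kcal/mol for the barrier in electronic energy above the reactant at its lowest located minimum at ωB97X-D/def2-SVP//B3LYP-D3(BJ)/def2-SVP in the gas phase came out 1.7 kcal/mol too high, which counts as a hit.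

B: Take the bond being broken. Where does C2-N9 stand?

A: The optimised structures have C2-N9 measuring 1.41 Å at the reactant end of the path and C2-N9 measuring 1.77 Å at the transition state. The forecast of 1.72 Å for C2-N9 came out 0.05 Å too short, which counts as a hit.

B: And the incoming nitrogen?

A: The path holds C2-N4 measuring 1.41 Å at the product end of the path and C2-N4 measuring 1.71 Å at the transition state. The forecast of 1.78 Å for C2-N4 came out 0.07 Å too long, which counts as a hit. Side by side, C2-N4 at the transition state, 1.71 Å, is shorter than C2-N9, 1.77 Å. The guess that C2-N4 would be marginally the longer of the two did not hold.

B: How do the bond orders look at that point?

A: By bond order is meant the Wiberg bond order in the IAO basis, by charge the IAO charge, at B3LYP-D3(BJ)/def2-SVP. The two bonds at C2 show a C2-N4 bond order of 0.60 at the transition state and a C2-N9 bond order of 0.52. Around C1 the calculation has an N9-C1 bond order of 1.51 and a C1-N4 bond order of 1.33.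

B: Do the charges move?

A: N4 carries -0.34 e on N4 at the reactant end of the path and -0.26 e on N4 at the transition state. N9 carries -0.17 e on N9 at the reactant end of the path and -0.23 e on N9 at the transition state. C2 carries 0.43 e on C2 at the reactant end of the path and 0.45 e on C2 at the transition state.

B: How far have the bonds at C2 come?

A: C2-N4 has covered 54% of the way to its product bond order, and C2-N9 has covered 53% of the way to its product bond order. C2-N4 and C2-N9 are about equally far along at the transition state. The two forming and breaking bonds have made 53% of their change in bond order on average at the transition state.

B: What does that make the transition state?

A: The blind forecast that the transition state would be central holds: this is a central transition state.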